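Two rings meet at the moving part of this molecule, a phenol on one side and, on the other, a five-membered ring of three nitrogens fused to a six-membered ring. `c1cccc(c1CNC(Nc1n(nc(C(C)(C)C)c1)-c1ccc(cc1)C)=O)Sc1[cH:9][n:7]2[c:6](-[c:8]3[cH:4]ccc[c:3]3[OH:2])[n:5]nc2cc1` Next to the axis, N7 belongs to a fused ring, N5 is bare, C3 bears a hydroxy group and C4 bears a hydrogen. A sulfur link on the six-membered ring carries the tail, a benzyl urea ending in a pyrazole with a tert-butyl group and a tolyl group, and I set that tail aside in this note. The step is the passage of two linked aromatic rings through a common plane. Going through the plane brings C3 past N5 and C4 past N7. The origin of both geometries and energies is the neural network potential OrbMol v2.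

Before the numbers, look at the hydrogens that meet in the turn. H2 sits on the oxygen of the hydroxy group at C3, H4 sits on C4, and H9 sits on the carbon of the six-membered ring bonded to N7.

The drawing leaves several things open. How far from flat do the two rings sit at each end of the turn, and how flat do they get at the top? Does the bond C8-C6 stretch on the way through, and does the angle at C8 open? What does each edge meet as it goes past? And what does the whole passage cost?

Start with the frame. At the transition state the twist about C8-C6 comes to 3°; it is about 30° in the form it leaves and about 25° in the form it reaches. At the saddle point the torsion C3-C8-C6-N7 comes to -173°. C8-C6 is 1.46 Å in the form it leaves, 1.47 Å at the saddle point and 1.46 Å in the form it reaches. The angle C3-C8-C6 moves from 118° through 118° in the transition state to 119°.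

Now go to the two edges. On the edge where C3 faces N5, the closest contact at the transition state is H2···N5 at 1.69 Å. On the edge where C4 faces N7, the closest contact at the saddle point is H4···H9 at 1.73 Å.

That leaves the energies. Counting starts at the first minimum, with gas-phase electronic energy, except where stated. The passage takes a climb of 1.3 kcal/mol in electronic energy to the saddle point, and the same step carries a barrier of 1.7 kcal/mol in free energy at 298 K, low modes after Grimme. A single initial conformer stands behind the barrier. End minus start comes to 0.1 kcal/mol in electronic energy, and the two count as level. In free energy at 298 K, the end minus the start is -0.8 kcal/mol. The potential approximates ωB97M-V in def2-TZVPD. One last note concerns the ways these two rings can line up. A second flat form, C3 beside N7, was left out.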